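`N[C:4](O)=[O:3].C[CH2:6][C:9](C)(O)[OH:2]`

Six atoms make up the ring at the saddle point of this step, C4, O3, H2, O2, C9 and C6, and the reaction they belong to is `N[C:4](O)=[O:3].C[CH2:6][C:9](C)(O)[OH:2]>>C[CH2:6][C:4](N)(O)[OH:3].C[C:9](O)=[O:2]`. Take the left side as drawn. C4 carries an amino group, a hydroxyl group and a double bond to O3. C9 carries a methyl group, a hydroxyl group, the oxygen O2 with its hydrogen H2, and an ethyl group attached through C6.

In plain words, this is a swap: the ethyl group moves from one carbon to the other, and a hydrogen moves from one oxygen to the other. Two bonds form, C4-C6 and O3-H2. Two bonds break, C6-C9 and O2-H2. C9-O2 rises to a double bond and C4-O3 drops to a single bond.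

The saddle point and the minima on both sides were optimised at B3LYP-D3(BJ)/def2-SVP, and every other level here is a single point on those structures. How high does this swap lie for a chemist reading the result? What does each level give on the same structures, and by how much does each number differ from that of the geometry's own level?

For the energies, what follows is electronic energy at B3LYP-D3(BJ)/def2-SVP in the gas phase wherever nothing else is named, with each barrier counted from the separated molecules. The geometry's own level gives this step a barrier of 59.7 kcal/mol in electronic energy above the separated molecules at B3LYP-D3(BJ)/def2-SVP in the gas phase. The first single point gives a barrier of 73.5 kcal/mol in electronic energy above the separated molecules at M06-2X/def2-TZVP//B3LYP-D3(BJ)/def2-SVP in the gas phase. The second single point gives a barrier of 73.3 kcal/mol in electronic energy above the separated molecules at ωB97M-V/def2-TZVP//B3LYP-D3(BJ)/def2-SVP in the gas phase.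

Now the two sides of the reaction, with the saddle point left aside. The geometry's own level gives an 8.8 kcal/mol reaction energy in electronic energy between the separate, relaxed molecules of the two sides at B3LYP-D3(BJ)/def2-SVP in the gas phase. The first single point gives an 8.7 kcal/mol reaction energy in electronic energy between the separate, relaxed molecules of the two sides at M06-2X/def2-TZVP//B3LYP-D3(BJ)/def2-SVP in the gas phase. The second single point gives an 8.1 kcal/mol reaction energy in electronic energy between the separate, relaxed molecules of the two sides at ωB97M-V/def2-TZVP//B3LYP-D3(BJ)/def2-SVP in the gas phase.

That leaves the barrier shifts, taken in the same order. For the first single point, in electronic energy in the gas phase, the change from B3LYP-D3(BJ)/def2-SVP to M06-2X/def2-TZVP//B3LYP-D3(BJ)/def2-SVP raises the barrier, counted from the separated molecules, by 13.8 kcal/mol. For the second, in electronic energy in the gas phase, the change from B3LYP-D3(BJ)/def2-SVP to ωB97M-V/def2-TZVP//B3LYP-D3(BJ)/def2-SVP raises the barrier, counted from the separated molecules, by 13.5 kcal/mol.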